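`C[C:3](=[S:8])[O:1][c:5]1ccccc1-c1ccncc1>>C[C:3]([S:8][c:5]1ccccc1-c1ccncc1)=[O:1]` is the 4-pyridyl member, and `C[C:3](=[S:8])[O:1][c:5]1ccccc1Oc1ccccc1>>C[C:3]([S:8][c:5]1ccccc1Oc1ccccc1)=[O:1]` is the phenoxy member. Taken from left to right as drawn, each of the two reactions is a 1,3 shift of an aryl group from oxygen to sulfur in O-aryl thiono compounds.

Both reactions share the same working part. On the left-hand side of each, a benzene ring carbon, C5, carries O1; O1 is joined to C3; and C3 holds a methyl group and a double bond to S8. That makes the left-hand side a thiono ester with the aryl group on oxygen. The right-hand side of each is its isomer, a thioester with the aryl group on sulfur and a carbonyl at C3.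

One account of the bonds covers both members. The C5-S8 bond forms and the C5-O1 bond breaks. Within the thiono unit, O1-C3 rises to a double bond and C3-S8 drops to a single bond.

One group separates the two members. It stands on the ring carbon next to C5, and it stands there on both sides of each reaction, one ring bond away from an atom whose bonds change. In the 4-pyridyl member, that ring carbon is bonded directly to a pyridine ring, through the pyridine carbon opposite the ring nitrogen. In the phenoxy member, that ring carbon carries an oxygen of its own, separate from O1, and this oxygen links on to a plain phenyl ring.

The reaction energies compared are electronic ones, for the gas phase; lower means more negative or less positive, and a lower member is named only where the two differ by more than 1.0 kcal/mol; right-hand side less left-hand side, taken between the reactant and the product, each at its lowest located minimum: that is either member's reaction energy; the four numbers rest on the structures optimised at B3LYP-D3(BJ)/def2-SVP. At M06-2X/def2-TZVP the 4-pyridyl member shows a reaction energy of -9.7 kcal/mol, the phenoxy member one of -11.6 kcal/mol; the difference comes to 1.9 kcal/mol, and the lower value belongs to the phenoxy member. For the reaction energy at ωB97M-V/def2-TZVP the calculation returns -11.1 kcal/mol for the 4-pyridyl member and -13.3 kcal/mol for the phenoxy member; the two differ by 2.2 kcal/mol, with the phenoxy member the lower. Run the phenoxy member's reaction forwards and the 4-pyridyl member's backwards, on paper: the energy of that exchange is the phenoxy member's reaction energy less the 4-pyridyl member's. Between M06-2X/def2-TZVP and ωB97M-V/def2-TZVP the shifts in reaction energy are -1.4 kcal/mol for the 4-pyridyl member, -1.7 kcal/mol for the phenoxy member: the difference goes from -1.9 kcal/mol to -2.2 kcal/mol, a change of 0.3 kcal/mol. In this class, where 160 pairs of 145 reactions are counted, by size, reaction energies shift by 1.3 kcal/mol in the median and differences change by 0.1 kcal/mol; eight in ten differences change by no more than 0.2 kcal/mol; a lower member can be named at M06-2X/def2-TZVP in 52 pairs: at ωB97M-V/def2-TZVP the same member is lower in 50, the other in none, and the call is too close in 2; this pair was itself counted for the class. If a pair is a new one of this class, carry the difference at M06-2X/def2-TZVP over unchanged; eight times out of ten the difference at ωB97M-V/def2-TZVP lies within 0.2 kcal/mol of that; the ranking is kept in 50 of 52 ranked pairs; one reaction energy alone shifts by 1.3 kcal/mol in the median, at least double the 0.1 kcal/mol of a difference; the 0.2 kcal/mol reflects how the differences scatter, not how accurate either level is. This pair: a change of 0.3 kcal/mol in the difference, outside the 0.2 kcal/mol that covers eight pairs in ten; the phenoxy member stays the lower member, at M06-2X/def2-TZVP and at ωB97M-V/def2-TZVP.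

How often such an estimate holds was counted on some computed cases of the class; for further cases it may hold less often.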